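At the reactant end of the path stand two molecules, `[O-][N+]#CBr` and `CN(C#N)c1ccccc1`, with every bond as drawn. The step I want to follow is `Br[C:5]#[N+:2][O-:7].CN(c1ccccc1)[C:9]#[N:4]>>CN(c1ccccc1)[c:9]1[o:7][n:2][c:5](Br)[n:4]1`. As drawn, from left to right, this step is a 1,3-dipolar cycloaddition of a nitrile oxide to a cyano group.

Start with the bromine compound. C5 carries the bromine and is tied by a triple bond to N2; N2 carries O7, with the positive charge on N2 and the negative charge on O7. In the other molecule the cyano group hangs on a nitrogen that also bears a methyl group and a phenyl ring; C9 is the cyano carbon and N4 the cyano nitrogen. Two bonds form: C5-N4 joins the carbon of the bromine compound to the cyano nitrogen, and O7-C9 joins the oxygen to the cyano carbon. On the right of the drawing these two bonds close a five-membered ring that runs O7, N2, C5, N4, C9 and back to O7. The bromine stays on C5, and the nitrogen with its methyl and phenyl groups stays on C9. C5-N2 and N4-C9 are drawn as triple bonds on the left and as ring bonds on the right.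

That is all a drawing tells me; the rest has to come from the calculation. Energies are given in electronic energy at B3LYP-D3(BJ)/def2-SVP in the gas phase and a barrier is counted from the complex of the two partners, unless something else is named. Throughout, charges are IAO charges and bond orders are Wiberg bond orders in the IAO basis.

Where on the path does the transition state lie? The transition state comes at 23% of the stretch of the path in which the bonds change. At that place the two bonds to look at are C5-N4 and O7-C9: once 23% of the stretch of the path in which the bonds change lies behind, the electronic energy at B3LYP-D3(BJ)/def2-SVP in the gas phase has come to 15.3 kcal/mol above the complex of the two partners; C5-N4 measures 2.04 Å (bond order 0.30), O7-C9 measures 2.42 Å (0.16). In the calculation this step has a barrier that comes to 15.3 kcal/mol in electronic energy above the complex of the two partners at B3LYP-D3(BJ)/def2-SVP in the gas phase. Beside it stands a barrier that comes to 17.6 kcal/mol in electronic energy above the complex of the two partners at ωB97M-V/def2-TZVP//B3LYP-D3(BJ)/def2-SVP in the gas phase.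

How far have C5-N4 and O7-C9 come at the transition state, counted as a pair? The two forming bonds have made 19% of their change in bond order at the transition state, on average: by that measure (under 40% early, over 60% late) it is early; where it lies on the way, in per cent of the stretch, is another measure. The path runs in one stage.

Do the two new bonds change together or one after the other? Along the path O7-C9 lags behind C5-N4. Taken bond by bond, C5-N4 has made half of its change by 41% of the stretch of the path in which the bonds change, and O7-C9 has made half of its change by 65% of that stretch.

The next place to look at is the pair C5-N4 and O7-C9: once 52% of the stretch of the path in which the bonds change lies behind, the electronic energy at B3LYP-D3(BJ)/def2-SVP in the gas phase has come to 0.3 kcal/mol above the complex of the two partners; C5-N4 measures 1.62 Å (bond order 0.84), O7-C9 measures 2.15 Å (0.42). From the point at 52% of that stretch the energy has 58.8 kcal/mol yet to fall to the minimum at the product end of the path. For the step as a whole the calculation gives a reaction energy of -58.5 kcal/mol in electronic energy between the minima at the two ends of the path at B3LYP-D3(BJ)/def2-SVP in the gas phase.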